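Read off `COC[C:3]1=[CH:9][CH2:8][S:2](=O)(=O)[C@H:5]1C>>COC/[C:3]([CH:9]=[CH2:8])=[CH:5]\C.O=[S:2]=O`: C5 carries a methyl group and one hydrogen, and its ring neighbour C3 carries a methoxymethyl group. The reactant is a cyclic sulfone with a five-membered ring. Its sulfur, S2, bears two oxo oxygens and is bonded to C5 on one side and to the methylene carbon C8 on the other. C3 and C9 share the one carbon-carbon double bond of the ring, C9 has one hydrogen, and C8 sits between C9 and S2. C5 is the one stereocentre as drawn. In the reaction C8-S2 and C5-S2 break, the ring opens, and S2 leaves with its two oxygens as sulfur dioxide, a separate molecule. In the same step C8-C9 rises to a double bond, C3-C5 rises to a double bond, and C9-C3 drops to a single bond. The organic product is an open-chain conjugated diene: C8 is now a terminal methylene end, C5 is a doubly bonded carbon with one hydrogen, and the methyl and methoxymethyl groups are drawn on the same side of the new C3-C5 double bond.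

We have computed 34 reactions of this reaction's class ourselves and counted them into a card (the numbers of one class's reactions, counted together); as drawn, each of them is a cheletropic loss of sulfur dioxide from a 3-sulfolene to a diene; they all start from a 2-methyl-3-sulfolene with a group at position 3, or a 2-phenyl-3-sulfolene with a group at position 3 or 4; where a reaction has more than one path, the card counts the one that forms the new stereogenic double bond in the (Z) form. At ωB97M-V/def2-TZVP//B3LYP-D3(BJ)/def2-SVP in the gas phase, all energies are electronic; a barrier counts from the minimum at the reactant end of the path. The card's median barrier is 33.0 kcal/mol, and eight of ten of its barriers lie between 31.9 kcal/mol and 37.2 kcal/mol. How far the median of the others carries as an estimate, the members show: left out in turn and given it, they are missed by 1.5 kcal/mol on the mean; for 74% of them it lies within two kcal/mol. Left out in its turn, this reaction is given 32.9 kcal/mol. This reaction's barrier from the calculation itself is 33.2 kcal/mol. Among the card's barriers this one lies inside the span that holds eight of ten. By 0.3 kcal/mol the estimate is too low: a miss smaller than the card's mean error, 1.5 kcal/mol. Of the two breaking bonds the card counts, in each reaction, the shorter and the longer; at the saddle point, for the shorter breaking bond (C8-S2 here) eight of ten of the card's reactions have 2.17 Å to 2.29 Å, the card estimates 2.21 Å, and the calculation gives 2.25 Å; for the longer breaking bond (C5-S2 here) eight of ten of the card's reactions have 2.36 Å to 2.52 Å, the card estimates 2.41 Å, and the calculation gives 2.42 Å.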